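Bonds at stake in `O=[N+]([O-])c1cccc([C:4]2=[C:6](Cl)[CH2:7][O:8][C:1](=O)[CH2:3]2)c1>>O=[C:1]=[O:8].O=[N+]([O-])c1cccc([C:4](=[CH2:3])[C:6](Cl)=[CH2:7])c1`: C3-C1 and C7-O8 both break, and the other four labelled bonds change order. As drawn, from left to right, this step is a retro-hetero-Diels-Alder loss of carbon dioxide from a 3,6-dihydro-2-pyranone to a diene.

The reactant is one molecule built on a ring of six atoms: C1, C3, C4, C6, C7 and O8 in that order, with O8 closing back onto C1. All six ring bonds are on the list of changes. C1 is the ester carbon. It carries the carbonyl oxygen, which has no label and keeps its double bond to C1. O8 is the ring oxygen of the ester, single-bonded to C1 and to C7. C3 is a methylene between C1 and C4, and C7 is a methylene between O8 and C6. The one double bond in the ring is C4-C6. C4 bears the aryl ring, a benzene ring with a nitro group meta to the point of attachment, and C6 bears the chlorine. The nitro group stands on no reacting atom.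

Breaking C3-C1 and C7-O8 cuts the ring into two fragments: a one-carbon fragment of C1 with its two oxygens, and a four-carbon chain of C3, C4, C6 and C7. In the one-carbon fragment, O8-C1 rises to a double bond, and C1 now bears two double-bonded oxygens: carbon dioxide, `O=C=O`. In the chain, C3-C4 rises to a double bond, C6-C7 rises to a double bond, and C4-C6 drops to a single bond. That chain is the diene `[CH2:7]=[C:6](Cl)[C:4](=[CH2:3])c1cccc([N+](=O)[O-])c1`, with methylene ends at C3 and C7, the aryl ring on C4 and the chlorine on C6.

Counted from the reactant at its lowest located minimum; in this class one molecule passes through the saddle point; all at B3LYP-D3(BJ)/def2-SVP in the gas phase, the geometries and harmonic frequencies too. The energy that vibrations keep at absolute zero, the zero-point energy, differs between starting point and saddle point: that difference is added. In electronic energy 39.9 kcal/mol, with zero-point energy 37.4 kcal/mol: this reaction's correction comes to -2.5 kcal/mol. 491 reactions counted for the class: a median correction of -2.5 kcal/mol, four in five between -2.8 kcal/mol and -2.1 kcal/mol. A margin of 0.4 kcal/mol around the electronic barrier less 2.5 kcal/mol took in at least four in five of these reactions: keep it for a further reaction. Here: 39.9 kcal/mol less 2.5 kcal/mol leaves 37.4 kcal/mol, against 37.4 kcal/mol computed: 0.0 kcal/mol apart, inside the margin.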